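`C[B:1](C)[C@H:9]1[CH:3]=[CH:6][CH:5]=[C:2]1C1CC1>>C[B:1](C)[C@@H:3]1[CH:9]=[C:2](C2CC2)[CH:5]=[CH:6]1`

`C[B:1](C)[C@@H:9]1[CH:3]=[CH:6][CH:5]=[C:2]1c1ccco1>>C[B:1](C)[C@H:3]1[CH:9]=[C:2](c2ccco2)[CH:5]=[CH:6]1`

The two reactions drawn here belong to one class: read from left to right, each is a [1,5]-sigmatropic shift of a boryl group around a cyclopentadiene ring.

One thing separates the two structures: the group on C2, a cyclopropyl group in the cyclopropyl member and a 2-furyl group in the 2-furyl member. Note to self on the groups: cyclopropyl is a three-membered carbon ring; 2-furyl is a five-membered ring of four carbons and one oxygen, attached through the carbon beside that oxygen. Everything else is shared. Each reactant is a cyclopentadiene with a dimethylboryl group on C9, the ring carbon that carries a hydrogen and has no ring double bond. Ring order: C9, C3, C6, C5, C2, closing back on C9. In both reactions B1-C3 forms and B1-C9 breaks, so boron ends up on C3, the other ring neighbour of C9. C9-C2 and C6-C5 each rise to a double bond, and C3-C6 and C5-C2 each drop to a single bond. The varied group sits on C2, which is next to C9, the carbon whose bond to B1 breaks, and two ring bonds from C3 through C9. Each product is a cyclopentadiene again, with the dimethylboryl group and a hydrogen on C3 and the varied group still on C2.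

Each structure is optimised at B3LYP-D3(BJ)/def2-SVP, and the harmonic frequencies are computed on it at the same level; the level and the medium stay the same throughout: B3LYP-D3(BJ)/def2-SVP, in the gas phase; a barrier means, for both members, the height above the reactant at its lowest located minimum; at 1.0 kcal/mol or less a gap counts as too close to call; a free energy here means 298.15 K and an ideal gas at 1 atm for every molecule.

The barriers in electronic energy are 3.6 kcal/mol for the cyclopropyl member and 4.7 kcal/mol for the 2-furyl member; the gap is 1.1 kcal/mol, and the lower barrier is the cyclopropyl member's.

For the cyclopropyl member the barrier in free energy is 4.2 kcal/mol, for the 2-furyl member it is 6.1 kcal/mol: the two lie 1.9 kcal/mol apart, and the cyclopropyl member has the lower barrier.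

Going from electronic energy to free energy, the barrier of the cyclopropyl member moves by +0.6 kcal/mol, that of the 2-furyl member by +1.4 kcal/mol; taken as the 2-furyl member's barrier less the cyclopropyl member's, the gap is +1.1 kcal/mol in electronic energy and +1.9 kcal/mol in free energy, a move of 0.8 kcal/mol.

With 71 pairs of 53 reactions of this class counted, by size, the median move is 0.6 kcal/mol for a barrier and 0.3 kcal/mol for a gap, and eight gaps of ten move by 0.7 kcal/mol or less; the order that is called in electronic energy, in 45 pairs, stands in free energy in 36, is turned round in none and is too close to call in 9; this pair is among those counted.

For a further pair of this class, the gap in free energy is estimated as the gap in electronic energy, plus or minus 0.7 kcal/mol in eight cases of ten; a single barrier is another matter: its median move, 0.6 kcal/mol, is at least twice the gap's, 0.3 kcal/mol; none of these numbers says how accurate the harmonic treatment is.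

For this pair the gap's move is 0.8 kcal/mol: beyond the 0.7 kcal/mol that covers eight cases of ten; the cyclopropyl member has the lower barrier in electronic energy and in free energy alike: the order holds.

How often such an estimate holds was counted on some computed cases of the class; for further cases it may hold less often.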